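Let's work through this case together. Which bonds have to be made in `c1csc([C:4]#[N+:6][O-:3])c1.C[C:2]1=[CH:5]CCC1=O>>C[C@:2]12C(=O)CC[C@H:5]1[C:4](c1cccs1)=[N:6][O:3]2`? Two of them: C4-C5 and O3-C2. No bond is drawn as breaking outright. C4-N6 drops from a triple to a double bond, and C5-C2 drops to a single bond.

Now read the partners. C4 carries the thiophene ring and is bonded to N6, and N6 is bonded to O3. C2 carries the methyl group and is bonded to the ketone carbon of a five-membered ring, while C5, its alkene partner, bears one hydrogen. What does the product contain? A new five-membered ring made of O3, N6, C4, C5 and C2, fused to the old ring at C5-C2. As drawn, from left to right, this step is a 1,3-dipolar cycloaddition of a nitrile oxide to an alkene. At the saddle point the reacting atoms form a ring of five atoms.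

You want a barrier for this step, but a barrier belongs to a level. The saddle point and the minima on both sides were optimised at B3LYP-D3(BJ)/def2-SVP in gas phase, and every other level you meet here is a single point on those structures. Here the level is B3LYP-D3(BJ)/def2-SVP in the gas phase, energies are told in electronic energy and a barrier is measured from the separated molecules, save where something else is named. What happens to the barrier when the level changes and the structures stay put? And what does each level then give?

Start with the two levels that keep the basis set of the optimisation. With B3LYP-D3(BJ)/def2-SVP as the reference, B3LYP/def2-SVP//B3LYP-D3(BJ)/def2-SVP gives a barrier, counted from the separated molecules, that is 9.6 kcal/mol higher, in electronic energy in the gas phase. With B3LYP-D3(BJ)/def2-SVP as the reference, ωB97X-D/def2-SVP//B3LYP-D3(BJ)/def2-SVP gives a barrier, counted from the separated molecules, that is 4.3 kcal/mol higher, in electronic energy in the gas phase. And a level with another functional and another basis set as well? With B3LYP-D3(BJ)/def2-SVP as the reference, M06-2X/def2-TZVP//B3LYP-D3(BJ)/def2-SVP gives a barrier, counted from the separated molecules, that is 8.8 kcal/mol higher, in electronic energy in the gas phase.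

Now the barriers, level by level. Your starting point is an 8.9 kcal/mol barrier above the separated molecules, in electronic energy at B3LYP-D3(BJ)/def2-SVP in the gas phase. In the same order of levels, the step then carries an 18.5 kcal/mol barrier above the separated molecules, in electronic energy at B3LYP/def2-SVP//B3LYP-D3(BJ)/def2-SVP in the gas phase. Next comes a 13.2 kcal/mol barrier above the separated molecules, in electronic energy at ωB97X-D/def2-SVP//B3LYP-D3(BJ)/def2-SVP in the gas phase. Beside these stands a 17.7 kcal/mol barrier above the separated molecules, in electronic energy at M06-2X/def2-TZVP//B3LYP-D3(BJ)/def2-SVP in the gas phase. One level remains, and it keeps the method of the optimisation on another basis set. There the step has a 7.9 kcal/mol barrier above the separated molecules, in electronic energy at B3LYP-D3(BJ)/6-31G(d)//B3LYP-D3(BJ)/def2-SVP in the gas phase.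

How does the step end, with the product set against the starting molecules? The optimisation's own level assigns it a -37.6 kcal/mol reaction energy between the separate, relaxed molecules of the two sides, in electronic energy at B3LYP-D3(BJ)/def2-SVP in the gas phase. The next single point yields a -28.6 kcal/mol reaction energy between the separate, relaxed molecules of the two sides, in electronic energy at B3LYP/def2-SVP//B3LYP-D3(BJ)/def2-SVP in the gas phase. After that you have a -44.4 kcal/mol reaction energy between the separate, relaxed molecules of the two sides, in electronic energy at ωB97X-D/def2-SVP//B3LYP-D3(BJ)/def2-SVP in the gas phase. Then comes a -40.4 kcal/mol reaction energy between the separate, relaxed molecules of the two sides, in electronic energy at M06-2X/def2-TZVP//B3LYP-D3(BJ)/def2-SVP in the gas phase. The remaining basis set brings a -41.2 kcal/mol reaction energy between the separate, relaxed molecules of the two sides, in electronic energy at B3LYP-D3(BJ)/6-31G(d)//B3LYP-D3(BJ)/def2-SVP in the gas phase.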